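In `O=[C:3]1[CH2:6][C@H:8](c2c(F)c(F)c(F)c(F)c2F)[O:7]1>>O=[C:3]=[O:7].Fc1c(F)c(F)c([CH:8]=[CH2:6])c(F)c1F`, a pentafluorophenyl group sits on C8, which also bears one hydrogen and is a stereocentre as drawn, while its ring neighbour C6 is a methylene carbon. The step drawn here, read from left to right, is a loss of carbon dioxide from a beta-lactone ([2+2] cycloreversion to an alkene). The reactant is a four-membered ring of three carbons and one oxygen. C3 is the carbonyl carbon of this cyclic ester: it bears a doubly bonded oxygen outside the ring and is joined within the ring to O7 and to C6, and O7 is joined in turn to C8. The aryl ring is attached to C8 through one of its carbons, which makes C8 a benzylic carbon. Fluorine occupies all five free positions of that aryl ring, two of them on the carbons flanking the point of attachment. The product side holds two separate molecules. C6-C3 breaks, which detaches the carbonyl carbon from the methylene carbon, and C8-O7 breaks, which detaches the ring oxygen from the carbon bearing the aryl group. O7-C3 rises to a double bond, and C3 then stands between two doubly bonded oxygens in carbon dioxide. C6-C8 rises to a double bond, and the other product is the alkene in which this vinyl unit stands on the pentafluorophenyl ring, with C6 as its methylene end. The stereocentre at C8 is gone on the product side. A reaction energy is the difference between the separate, relaxed molecules of the two sides; all energies are electronic energies in the gas phase; one set of geometries, optimised at B3LYP-D3(BJ)/def2-SVP, serves both levels. The reaction energy of this step is -16.6 kcal/mol at B3LYP/def2-SVP, -13.0 kcal/mol at B3LYP-D3(BJ)/def2-SVP; the shift is +3.6 kcal/mol. Within the class, over 172 counted steps, shifts run from +3.4 kcal/mol to +4.8 kcal/mol in eight cases of ten, with a median of +4.2 kcal/mol; this step is among those counted and lies inside that span. On a further step of the class, the reaction energy at B3LYP-D3(BJ)/def2-SVP is estimated as the one at B3LYP/def2-SVP plus 4.2 kcal/mol, with a margin of 0.8 kcal/mol, as far as that span reaches from the median; that margin is on the change of level alone. This step by the rule: -16.6 kcal/mol plus 4.2 kcal/mol comes to -12.4 kcal/mol; the calculation at B3LYP-D3(BJ)/def2-SVP has -13.0 kcal/mol, 0.6 kcal/mol away, inside the margin.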